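`C[C:2](O)([N:9]=[O:3])[C:7](=O)O`

Notes to self on the acyl shift in the nitroso acid. The ring in which the bonds change has three atoms at the saddle point: C2, C7 and N9. The reactant is `CC(O)(N=O)C(=O)O`, with labels `C[C:2](O)([N:9]=[O:3])[C:7](=O)O`. C2 carries a methyl group, a hydroxyl group, the nitroso group through N9, and the carboxyl carbon C7. The product is `C/[C:2](O)=[N+:9](\[O-:3])[C:7](=O)O`. Reading the two drawings side by side: C2-C7 breaks, and C7-N9 forms, so the carboxyl group walks from carbon to the neighbouring nitrogen. In the same step C2-N9 rises to a double bond and N9-O3 drops to a single bond. The drawn product has a positive formal charge on N9 and a negative one on O3. O3 sits outside the three-membered ring and only takes part through its bond to N9.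

The saddle point and the minima on both sides were optimised at B3LYP-D3(BJ)/def2-SVP; every other level is a single point on those geometries. What I want to keep for later: how high is the climb for this shift, and how does the number move when the level is swapped while the geometries stay put? What does the dispersion term alone do?

Convention before any energy: the level is B3LYP-D3(BJ)/def2-SVP in the gas phase and the energies are given in electronic energy, unless something else is named; a barrier is counted from the minimum at the reactant end of the path.

Barriers, functional by functional: with the saddle point and the minima on both sides kept as optimised at B3LYP-D3(BJ)/def2-SVP, the barrier in electronic energy above the minimum at the reactant end of the path in the gas phase comes to 33.1 kcal/mol at B3LYP/def2-SVP, 37.6 kcal/mol at M06-2X/def2-TZVP, 38.6 kcal/mol at ωB97M-V/def2-TZVP and 33.6 kcal/mol at B3LYP-D3(BJ)/def2-SVP.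

Reaction energies next, in the same order of levels. Without the dispersion term the calculation gives a reaction energy of -12.4 kcal/mol in electronic energy between the minima at the two ends of the path at B3LYP/def2-SVP//B3LYP-D3(BJ)/def2-SVP in the gas phase. The geometry's own level gives a reaction energy of -11.8 kcal/mol in electronic energy between the minima at the two ends of the path at B3LYP-D3(BJ)/def2-SVP in the gas phase. Then comes a reaction energy of -7.4 kcal/mol in electronic energy between the minima at the two ends of the path at M06-2X/def2-TZVP//B3LYP-D3(BJ)/def2-SVP in the gas phase. The fourth entry is a reaction energy of -5.6 kcal/mol in electronic energy between the minima at the two ends of the path at ωB97M-V/def2-TZVP//B3LYP-D3(BJ)/def2-SVP in the gas phase.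

Now the shifts of the barrier against the geometry's own level. For the dispersion question, the calculation says that at B3LYP-D3(BJ)/def2-SVP, in electronic energy, the D3(BJ) dispersion term moves the barrier, counted from the minimum at the reactant end of the path, by 0.5 kcal/mol, which counts as about the same. For the second functional, going from B3LYP-D3(BJ)/def2-SVP to M06-2X/def2-TZVP//B3LYP-D3(BJ)/def2-SVP, in electronic energy in the gas phase, raises the barrier, counted from the minimum at the reactant end of the path, by 4.0 kcal/mol. For the third, going from B3LYP-D3(BJ)/def2-SVP to ωB97M-V/def2-TZVP//B3LYP-D3(BJ)/def2-SVP, in electronic energy in the gas phase, raises the barrier, counted from the minimum at the reactant end of the path, by 5.1 kcal/mol.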